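`FC(F)(F)[C:7]([CH:1]=[CH2:8])=[CH2:5].CN(C)C(=O)C[CH:9]=[O:2]`

What does putting a trifluoromethyl group in place of the methyl group on C7 do to this ring closure with the aldehyde?

Start with what the drawing shows: `FC(F)(F)[C:7]([CH:1]=[CH2:8])=[CH2:5].CN(C)C(=O)C[CH:9]=[O:2]>>CN(C)C(=O)C[C@H:9]1[CH2:8][CH:1]=[C:7](C(F)(F)F)[CH2:5][O:2]1`. That is the trifluoromethyl member. The methyl member has `[CH2:8]=[CH:1][C:7](=[CH2:5])C` in place of `[CH2:8]=[CH:1][C:7](=[CH2:5])C(F)(F)F`, and the aldehyde `CN(C)C(=O)C[CH:9]=[O:2]` stays the same. The varied group sits on C7, and C7 gains no bond. C7 is joined to C5, a methylene end that reacts, and to C1, which carries the other reacting end, C8. The dimethylamide group hangs from C9 through a methylene, well away from the varied group. Two bonds form: C8-C9 and C5-O2. C9-O2 drops to a single bond, C8-C1 and C7-C5 each drop to a single bond, and C1-C7 rises to a double bond. The product is a six-membered ring containing O2.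

From the structures alone, one would expect the substituent on C7 to decide the matter. The forecaster reasoned that the diene would supply electron density to the carbonyl. It expected the methyl group to push density into the diene and tighten the match with the empty orbital of the carbonyl. It expected the trifluoromethyl group to drain density and weaken that interaction. The forecaster thought that C5 would become more receptive to O2 and that this would offset part of the loss. The forecaster concluded that the methyl member would have the lower barrier, and that these offsets would trim the gap.

Here the level is ωB97M-V/def2-TZVP//B3LYP-D3(BJ)/def2-SVP in the gas phase, energies are told in electronic energy and a barrier is measured from the separated molecules, save where something else is named. On the direction of the effect, the blind forecast that the methyl member would have the lower barrier does not hold: the barrier in electronic energy above the separated molecules at ωB97M-V/def2-TZVP//B3LYP-D3(BJ)/def2-SVP in the gas phase for the methyl member, 26.5 kcal/mol, is higher than that for the trifluoromethyl member, 22.5 kcal/mol. The blind forecast of 2.0 kcal/mol for the gap by which the methyl member would lie below the other, both barriers taken in electronic energy above the separated molecules at ωB97M-V/def2-TZVP//B3LYP-D3(BJ)/def2-SVP in the gas phase, came out 6.0 kcal/mol too large. Side by side, the barrier in electronic energy above the separated molecules at ωB97M-V/def2-TZVP//B3LYP-D3(BJ)/def2-SVP in the gas phase of the trifluoromethyl member lies 4.0 kcal/mol below that of the methyl member.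

Now look at each transition state, where the reacting atoms form a ring of six atoms on an endo path. Bond orders are Wiberg bond orders in the IAO basis and charges are IAO charges, at B3LYP-D3(BJ)/def2-SVP. The transition state is central in both members.

C7 is bonded directly to C5. The next bond to ask about is C5-O2, the new bond at that end. C5-O2 at the transition state of the methyl member, 2.07 Å, is longer than that bond at the transition state of the trifluoromethyl member, 1.98 Å. At the other end of the diene stands C8-C9, where C8-C9 at the transition state of the trifluoromethyl member, 2.08 Å, is longer than that bond at the transition state of the methyl member, 2.03 Å.

Now the two atoms of the new carbon-oxygen bond. On the oxygen, the charge on O2 at the transition state of the methyl member, -0.46 e, is more negative than that at the transition state of the trifluoromethyl member, -0.43 e. On the carbon, the calculation has C5 with a charge of -0.14 e at the transition state of the methyl member and C5 with a charge of -0.12 e at the transition state of the trifluoromethyl member. At the carbon end of the other new bond, the two members are about the same in the charge on C8 and the charge on C9, all at the transition state.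

Turning to where the step ends, the reaction energy in electronic energy between the separate, relaxed molecules of the two sides at ωB97M-V/def2-TZVP//B3LYP-D3(BJ)/def2-SVP in the gas phase for the methyl member, -29.3 kcal/mol, is higher than that for the trifluoromethyl member, -31.7 kcal/mol. Back at the barriers, with the geometry's own functional, the barrier in electronic energy above the separated molecules at B3LYP-D3(BJ)/def2-SVP in the gas phase for the methyl member, 20.4 kcal/mol, is higher than that for the trifluoromethyl member, 16.1 kcal/mol.

Does the C5-O2 distance at the transition state go along with the barrier in this pair?

In this pair the lower barrier in electronic energy above the separated molecules at ωB97M-V/def2-TZVP//B3LYP-D3(BJ)/def2-SVP in the gas phase goes with the shorter C5-O2 distance at the transition state.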